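What can be read off the drawing before any energy is asked for? The five-membered ring of `CS[c:5]1[cH:6][cH:2][cH:4]o1` carries a methylthio group on C5, while C4, the carbon on the other side of the ring oxygen, bears only hydrogen. In `C/[CH:1]=[CH:3]\C#N` the alkene carbon C1 holds a methyl group and C3 holds the cyano group. C5-C1 forms and C4-C3 forms, which gives `CS[C@@:5]12[CH:6]=[CH:2][C@@H:4](O1)[C@H:3](C#N)[C@@H:1]2C`. C5-C6 drops to a single bond, C2-C4 drops to a single bond, C1-C3 drops to a single bond, and C6-C2 rises to a double bond.

How high should the climb be? The forecaster reasoned that the sulfur lone pair pushes electron density into the ring and that the cyano group makes the alkene a readier partner. It reasoned that the ring gives up its cyclic stabilisation on the way, so the barrier was expected to exceed that of an open-chain diene. The methyl group on C1 would meet a C5 that has no hydrogen left, and the forecaster expected this to add to the climb. For the reaction energy the forecaster pictured a mild release, with two new sigma bonds expected to outweigh what the ring gives up.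

A barrier needs its conventions named: what follows is electronic energy at ωB97M-V/def2-TZVP on geometries from B3LYP-D3(BJ)/def2-SVP in the gas phase wherever nothing else is named, with each barrier counted from the separated molecules. For this endo saddle point, with its ring of six reacting atoms, the calculation gives a barrier of 20.8 kcal/mol in electronic energy above the separated molecules at ωB97M-V/def2-TZVP//B3LYP-D3(BJ)/def2-SVP in the gas phase. On that height, the blind forecast of 22.0 kcal/mol for the barrier in electronic energy above the separated molecules at ωB97M-V/def2-TZVP//B3LYP-D3(BJ)/def2-SVP in the gas phase lies 1.2 kcal/mol over the calculated value and counts as a hit. The overall change is a reaction energy in electronic energy between the separate, relaxed molecules of the two sides at ωB97M-V/def2-TZVP//B3LYP-D3(BJ)/def2-SVP in the gas phase that comes to -13.5 kcal/mol. The blind forecast of -12.0 kcal/mol for the reaction energy in electronic energy between the separate, relaxed molecules of the two sides at ωB97M-V/def2-TZVP//B3LYP-D3(BJ)/def2-SVP in the gas phase lies 1.5 kcal/mol over the calculated value and counts as a hit.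

From where else can one count? The two partners form a complex, and from it the same saddle point stands at a barrier of 25.3 kcal/mol in electronic energy above the complex of the two partners at ωB97M-V/def2-TZVP//B3LYP-D3(BJ)/def2-SVP in the gas phase. At the geometry's own level, counted from the complex of the two partners the barrier in electronic energy at B3LYP-D3(BJ)/def2-SVP in the gas phase is 6.6 kcal/mol higher than counted from the separated molecules. One caution: in a basis of this size each partner borrows the other's basis functions once the two are close, which lowers the complex and the transition state by a few kcal/mol against the separated molecules (basis-set superposition).

What do other levels say on the same geometries? Side by side, keeping the structures of the saddle point and of the minima on both sides as B3LYP-D3(BJ)/def2-SVP gave them, the barrier in electronic energy above the separated molecules in the gas phase is 17.4 kcal/mol at B3LYP-D3(BJ)/def2-SVP, 21.9 kcal/mol at B3LYP-D3(BJ)/def2-TZVP, 18.4 kcal/mol at M06-2X/6-311+G(d,p), 19.3 kcal/mol at ωB97X-D/def2-SVP and 20.8 kcal/mol at ωB97M-V/def2-TZVP. Does a surrounding medium matter? For the toluene model, going from the gas phase to the SMD (solvation model based on density) continuum model of toluene at B3LYP-D3(BJ)/def2-SVP, in electronic energy, moves the barrier, counted from the separated molecules, by 0.8 kcal/mol, which counts as about the same. For acetonitrile, going from the gas phase to the SMD (solvation model based on density) continuum model of acetonitrile at B3LYP-D3(BJ)/def2-SVP, in electronic energy, moves the barrier, counted from the separated molecules, by 0.3 kcal/mol, which counts as about the same.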